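The reacting atoms of `Cc1ccc([CH2:5][CH2:2][Se@@:8](C)=[O:4])cc1>>Cc1ccc([CH:5]=[CH2:2])cc1.C[Se:8][OH:4]` lie in a two-carbon chain on a benzene ring that carries a methyl group para to that chain. As drawn, from left to right, this step is a selenoxide syn elimination. In the reactant `Cc1ccc([CH2:5][CH2:2][Se@@:8](C)=[O:4])cc1`, C5 is the ring-bound methylene carbon, and it bears H5 and one other hydrogen. C2, the neighbouring methylene carbon, is bonded to Se8. Se8 carries a methyl group and, by a drawn double bond, O4; the drawing also fixes its configuration as a stereocentre. H5 passes from C5 to O4: the H5-C5 bond breaks and the H5-O4 bond forms. The C2-Se8 bond breaks, Se8-O4 drops to a single bond, and C5-C2 rises to a double bond. One product is the alkene `[CH2:2]=[CH:5]c1ccc(C)cc1`, para-methylstyrene, with its vinyl group on the ring. The other product, `C[Se:8][OH:4]`, is a selenenic acid: its selenium carries the methyl group and the hydroxyl oxygen O4, which now bears the former H5. One level serves throughout, B3LYP-D3(BJ)/def2-SVP, and the energies are electronic; every structure stays as optimised in the gas phase; a solvent model changes the energy alone; each barrier stands above the reactant at its lowest located minimum. This step has a barrier of 19.6 kcal/mol in the gas phase and one of 20.3 kcal/mol in a conductor-like polarizable continuum model of acetonitrile: a change of +0.7 kcal/mol. Taking the 134 counted steps of the class together, the shifts centre on a median of +2.1 kcal/mol, with eight of ten inside +0.8 kcal/mol to +3.0 kcal/mol; this step is one of the counted; it lies below that span. Where a further step of this class comes in, the class's rule gives that step's barrier in the conductor-like model of acetonitrile as the one in the gas phase plus 2.1 kcal/mol; the margin that goes with the estimate is 1.3 kcal/mol, the farthest that the span runs from its median; no error of a continuum model is in that margin, only the spread of the shift; with 1.3 kcal/mol of margin on 2.1 kcal/mol, eight cases of ten share the sign of the shift, while its size runs from +0.8 kcal/mol to +3.0 kcal/mol. With this step's own numbers the rule reads 19.6 kcal/mol plus 2.1 kcal/mol, or 21.7 kcal/mol; computed in the conductor-like model of acetonitrile, the barrier is 20.3 kcal/mol; the two lie 1.4 kcal/mol apart, outside the margin; the barrier in the gas phase, left as it is, lies 0.7 kcal/mol from the value computed in the conductor-like model of acetonitrile: nearer than the rule's estimate.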